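Notes to self, on `C/[CH:7]=[CH:8]/[CH-:9][N+:5](c1cc(F)cc(F)c1)=[CH2:2]>>C[C@@H:7]1[CH2:2][N:5](c2cc(F)cc(F)c2)[CH:9]=[CH:8]1`: the one bond to make is C2-C7, and no bond breaks outright. The rest is reorganisation along the chain: N5-C2 drops to a single bond, C8-C7 drops to a single bond, and C9-C8 rises to a double bond. As drawn, N5 carries the formal positive charge and the difluorophenyl group, C9 carries the formal negative charge, C2 is the methylene end, and C7 bears the methyl group. The product is a five-membered ring holding one nitrogen and one ring double bond.

As drawn, from left to right, this step is a 1,5-electrocyclisation of a C-vinyl azomethine ylide.

What do I want pinned down? How high is the climb to the saddle point, and what does "the barrier" actually refer to? Is there one number for it, or does the answer move with the kind of energy I quote? And where does the step end up relative to the reactant?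

Convention for these notes: what follows is electronic energy at ωB97M-V/def2-TZVP on geometries from B3LYP-D3(BJ)/def2-SVP in the gas phase, with each barrier counted from the reactant at its lowest located minimum, wherever nothing else is named. The starting rung of the ladder is a barrier of 6.9 kcal/mol at ωB97M-V/def2-TZVP//B3LYP-D3(BJ)/def2-SVP in the gas phase, in electronic energy, above the reactant at its lowest located minimum. Now I go up one term at a time, with the same saddle point throughout.

Zero-point energy comes on next, and the calculation has a barrier of 7.2 kcal/mol at ωB97M-V/def2-TZVP//B3LYP-D3(BJ)/def2-SVP in the gas phase, in electronic energy with zero-point energy, above the reactant at its lowest located minimum. Enthalpy gives a barrier of 6.5 kcal/mol at ωB97M-V/def2-TZVP//B3LYP-D3(BJ)/def2-SVP in the gas phase, in enthalpy, above the reactant at its lowest located minimum.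

The free energy of activation is the free-energy difference between the transition state and the reactant minimum, the quantity that transition state theory turns into a rate constant. Its rung stands at a barrier of 7.9 kcal/mol at ωB97M-V/def2-TZVP//B3LYP-D3(BJ)/def2-SVP in the gas phase, in free energy (harmonic, 1 atm), above the reactant at its lowest located minimum. As a cross-check, the barrier, counted from the reactant at its lowest located minimum, moves by 1.0 kcal/mol when free energy (harmonic, 1 atm) takes the place of electronic energy at B3LYP-D3(BJ)/def2-SVP in the gas phase: the two values count as about the same.

The treatment of low modes is the next thing to change, and the saddle point comes out with a barrier of 7.8 kcal/mol at ωB97M-V/def2-TZVP//B3LYP-D3(BJ)/def2-SVP in the gas phase, in free energy (low modes after Grimme, 1 atm), above the reactant at its lowest located minimum. The standard state is the final switch, which gives a barrier of 7.9 kcal/mol at ωB97M-V/def2-TZVP//B3LYP-D3(BJ)/def2-SVP in the gas phase, in free energy (harmonic, 1 M), above the reactant at its lowest located minimum. With the low-mode treatment kept in place, the same switch gives a barrier of 7.8 kcal/mol at ωB97M-V/def2-TZVP//B3LYP-D3(BJ)/def2-SVP in the gas phase, in free energy (low modes after Grimme, 1 M), above the reactant at its lowest located minimum.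

That leaves where the step leads, from the open chain to the closed ring. The step has a reaction energy of -44.8 kcal/mol at B3LYP-D3(BJ)/def2-SVP in the gas phase, in electronic energy, between the minima at the two ends of the path. It shows a reaction energy of -51.3 kcal/mol at ωB97M-V/def2-TZVP//B3LYP-D3(BJ)/def2-SVP in the gas phase, in electronic energy, between the minima at the two ends of the path.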